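What could the forecaster see, and what could it not? It had the two structures and the list of bonds that change, and it had no energy and no distance from any calculation. The step as drawn is `c1(c(c2ccccc2s1)[CH:2]=[O:11])-c1ccc(C#N)cc1.[N:6]1([C:3]2=[CH:4]CCCC2)CCC[C@H]1[C:10](=O)[OH:8]>>c1(ccc(cc1)C#N)-c1sc2c(c1[C@@H:2]([C@@H:4]1CCCC/[C:3]1=[N+:6]1/CCC[C@H]1[C:10]([O-:8])=O)[OH:11])cccc2`.

The step is an addition of a proline enamine to an aldehyde.

What can be read off the drawing? Two bonds form, C2-C4 and O11-H8, and H8-O8 breaks. C3-C4 drops to a single bond, N6-C3 turns into a double bond and C2-O11 becomes a single bond. The product carries a formal positive charge on N6 and a formal negative charge on O8.

What has to be known first is the height of the barrier. The forecaster pictured a concerted step in which the acid would hand H8 to O11 during the attack of C4 on C2. The forecaster judged the aldehyde fairly electrophilic because the remote cyano group would pull electron density through the aryl ring. The forecaster reasoned that charge separation would be costly in the gas phase because the product would be an iminium carboxylate zwitterion. It reasoned that internal acid catalysis should offset that cost because no free alkoxide would ever appear.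

What has to be known next is the place of the proton. The forecaster reasoned that O11 should become strongly basic during the approach of C4 and C2. It expected H8 to be substantially shared between the two oxygens. The forecaster expected O11-H8 to be slightly the longer of the two because the carboxylate would only just be released and the alkoxide character would be incomplete.

What is the barrier, then? The source of the structures and energies is OrbMol v2, which is a neural network potential. The measure is gas-phase electronic energy, from the complex of both partners. The computation gives a barrier of 9.7 kcal/mol. The blind forecast of 11.0 kcal/mol for the barrier lies 1.3 kcal/mol over the calculated value. The start is one located arrangement of the partners, in one conformer, which need not be the lowest.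

And the product side? The step carries a -3.4 kcal/mol reaction energy from one end of the path to the other.

What about the new carbon-carbon bond? The calculation places C2-C4 at 1.98 Å at the saddle and C2-C4 at 1.58 Å at the product end. GFN2-xTB gave the bond orders, of Wiberg's kind. How far has each changing bond come at the transition state? Around the enamine, the computed values are C2-C4 with a bond order of 0.42 at the saddle, C3-C4 with a bond order of 1.32 and N6-C3 with a bond order of 1.37. On the carbonyl and the acid group, the values are C2-O11 with a bond order of 1.41 and O8-C10 with a bond order of 1.24. The bonds to the proton show H8-O8 with a bond order of 0.65 and O11-H8 with a bond order of 0.18.

What remains is the distance on each side of H8. On the acid side stand H8-O8 at 0.98 Å at the path's start and H8-O8 at 1.05 Å in the transition state. The guess of 1.20 Å for H8-O8 is 0.15 Å longer than the calculated value. On the side of the aldehyde oxygen stands O11-H8 at 1.00 Å at the product end. How do the two distances compare at the transition state? O11-H8 in the transition state, 1.46 Å, is longer than H8-O8, 1.05 Å. The blind guess of 1.23 Å for O11-H8 at the saddle is 0.23 Å shorter than the calculated value. The potential mimics ωB97M-V/def2-TZVPD. A correction fitted to DFT on similar steps lowered the energy of the saddle point by three tenths of a kcal/mol. Zero-point energy is left out of the electronic energies, while a hydrogen moves in this step.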